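Which bonds are made and broken in `C[C:7](=[CH2:8])[C:3](C#N)=[N+:4]=[N-:2]>>C[C:7]1=[C:3](C#N)[N:4]=[N:2][CH2:8]1`, and what sits at the reacting atoms?

The step drawn here, read from left to right, is a 1,5-electrocyclisation of a vinyldiazo compound to a 3H-pyrazole.

The one bond to be made is C8-N2, and no bond breaks outright. C8-C7 and C3-N4 drop to single bonds and C7-C3 rises to a double bond. In the reactant, C8 is the methylene end of the alkene and N2 is the terminal nitrogen of the diazo group, with the formal negative charge; N4 beside it has the formal positive charge. C7 bears a methyl group, and C3, the diazo carbon, bears a cyano group. Closure joins the two ends of the chain, C8 and N2, and gives a five-membered ring of C7, C3, N4, N2 and C8, with no formal charge in the product.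

Nothing was optimised in a solvent model: the gas-phase geometries are kept, and the energy in such a model is computed on them as they are; barriers are heights above the reactant at its lowest located minimum; all barriers rest on electronic energies from B3LYP-D3(BJ)/def2-SVP. For this step a barrier of 24.2 kcal/mol in a conductor-like polarizable continuum model of acetonitrile stands beside one of 23.4 kcal/mol in the SMD (solvation model based on density) continuum model of acetonitrile: a change of -0.8 kcal/mol. Among the steps counted for the class, 97 in all, the barrier shifts by a median of -0.6 kcal/mol, in eight of ten steps by -0.7 kcal/mol to -0.3 kcal/mol; this step is one of the counted; it lies below that span. With a further step of the class in view, to get the barrier in the SMD model of acetonitrile, take 0.6 kcal/mol off the one in the conductor-like model of acetonitrile, the margin being 0.3 kcal/mol, the farthest that the span runs from its median; no error of a continuum model is in that margin, only the spread of the shift. This step's barrier by the rule is 24.2 kcal/mol less 0.6 kcal/mol, which is 23.6 kcal/mol, and the calculation in the SMD model of acetonitrile has 23.4 kcal/mol; the gap, 0.2 kcal/mol, lies inside the margin; with nothing taken off the gap would be 0.8 kcal/mol; the margin goes by the span's longer side, so a step past the end that lies nearer the median may still be inside it.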